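At the sight of `CC(=O)Oc1ccccc1-[n:4]1[n:8][n:9][c:2](C)[n:5]1>>CC(=O)Oc1ccccc1[N-:4][N+:5]#[C:2]C.[N:8]#[N:9]`, the eye goes to the five-membered ring of four nitrogens and one carbon on the left of the arrow. The ring hangs by N4 from a benzene ring with an ester group on the neighbouring ring carbon, and C2 carries a methyl group. Two bonds break as drawn, C2-N9 and N4-N8. The atoms N8 and N9 depart as a separate molecule, while N4, N5 and C2 stay on the aryl group as an open chain. On the right of the arrow N4 is drawn with a negative charge, and N5 is drawn with a positive charge and a triple bond to C2. The step drawn here, read from left to right, is a loss of dinitrogen from a 2,5-disubstituted tetrazole to a nitrile imine.

The forecaster reasoned that the ring would have to break before the new triple bond between N8 and N9 had developed. It thought this mismatch would set the height of the barrier. The forecaster judged that the ester group would slightly stabilize the developing negative charge on N4. The methyl group on C2 was thought to be a mild donor toward the carbon end of the chain. The forecaster concluded that neither effect would be large. For the geometry, the forecaster expected both breaking bonds to stretch strongly at the transition state. It expected C2-N9 to end up the longer of the two, and it reasoned that the carbon end would gain less from the emerging triple bond. The forecaster argued that the enthalpy change would be close to neutral. It pictured a ring only partly open beside a triple bond only partly formed, and it concluded that the transition state would sit in the middle of the path.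

The height of the step is the place to begin. The level is ωB97M-V/def2-TZVP//B3LYP-D3(BJ)/def2-SVP in the gas phase and the energies are given in enthalpy, unless something else is named; a barrier is counted from the minimum at the reactant end of the path. The calculation gives a barrier in enthalpy above the minimum at the reactant end of the path at ωB97M-V/def2-TZVP//B3LYP-D3(BJ)/def2-SVP in the gas phase that comes to 42.3 kcal/mol. The blind forecast of 37.0 kcal/mol for the barrier in enthalpy above the minimum at the reactant end of the path at ωB97M-V/def2-TZVP//B3LYP-D3(BJ)/def2-SVP in the gas phase lies 5.3 kcal/mol under the calculated value. The nitrile imine and dinitrogen stand at the far end of the path with a reaction energy of 16.9 kcal/mol in enthalpy between the minima at the two ends of the path at ωB97M-V/def2-TZVP//B3LYP-D3(BJ)/def2-SVP in the gas phase. At this level, and between these minima, the step is more endothermic than the nearly neutral change that the forecaster expected.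

Next comes the geometry, with the ring as the reference. The optimised reactant has a C2-N9 distance of 1.36 Å at the reactant end of the path and an N4-N8 distance of 1.33 Å. Along the path the calculation then locates a C2-N9 distance of 1.79 Å at the transition state. The forecast of 2.15 Å for C2-N9 is 0.36 Å longer than the calculated value. The other bond that breaks comes out with an N4-N8 distance of 2.19 Å. The forecast of 2.00 Å for N4-N8 is 0.19 Å shorter than the calculated value.

Bond orders and charges are the next thing to ask about. The charges are IAO charges and the bond orders are of Wiberg's kind, in the IAO basis, at B3LYP-D3(BJ)/def2-SVP. The bond order of C2-N9 at the transition state, 0.53, is larger than that of N4-N8, 0.30. Two of the bonds that stay in the fragments carry a bond order of 1.92 for C2-N5 at the transition state and a bond order of 2.52 for N8-N9. Charge moves along the ring as well. The aryl-bearing nitrogen has a charge of 0.15 e on N4 at the reactant end of the path, set beside a charge of -0.18 e on N4 at the transition state. In the departing pair the calculation shows a charge of -0.21 e on N9 at the reactant end of the path, set beside a charge of -0.05 e on N9 at the transition state. The ring carbon has a charge of 0.19 e on C2 at the reactant end of the path, set beside a charge of 0.12 e on C2 at the transition state.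

There remains the look of the path itself. The path runs in one stage. As for the sequence, along the path N4-N8 changes before C2-N9. C2-N9 has covered 60% of the way to its product bond order at the transition state, and N4-N8 has covered 76% of the way to its product bond order. On average the two breaking bonds stand at 68% of their change in bond order. The blind forecast that the transition state would be central does not hold: the transition state is late.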